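Notes to self, one step I want to be able to run in my head: `CC(=O)/[CH:8]=[N+:7](\C)[CH2-:3].C[C:6](CO)=[CH2:5]>>CC(=O)[C@H:8]1[N:7](C)[CH2:3][CH2:5][C@:6]1(C)CO`.

The forecaster thought that the ketone on C8 should make C8 the electron-poorer end of the ylide. It reasoned that the bare methylene C3 should be the nucleophilic end.

The step drawn here, read from left to right, is a 1,3-dipolar cycloaddition of an azomethine ylide to an alkene.

Partner A is `[CH2-:3]/[N+:7](C)=[CH:8]/C(C)=O`, which bears C3, N7 and C8, and partner B is `[CH2:5]=[C:6](C)CO`, which bears C5 and C6.

Read the drawing properly before going on. In partner A the chain runs C3, N7, C8, with a methyl group on N7 and the methyl ketone on C8. The formal plus sits on N7 and the formal minus on C3. In partner B the double bond is C6-C5. C5 is a plain methylene end, while C6 carries a methyl group and a hydroxymethyl group. Two bonds form, C8-C6 and C3-C5, and C6-C5 and C8-N7 each drop to a single bond. The product as drawn is `CC(=O)[C@H:8]1[N:7](C)[CH2:3][CH2:5][C@:6]1(C)CO`, a five-membered ring with nitrogen in it and no formal charges left. Going round that ring the atoms are C8, N7, C3, C5, C6, and C6 ends up with four carbon neighbours.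

Back to the forecast. The forecaster expected C3-C5 to be the shorter of the new bonds at the saddle point. It reasoned that this bond would join the nucleophilic end to the open end of the alkene, with the main orbital pairing running through it. C8-C6 should stay long, because the ketone would press against the two groups on C6 and the orbital match should be weaker there. The forecaster judged the alkene to be unactivated and only weakly polarised. It concluded that the barrier should be moderate. The forecaster reasoned that two new sigma bonds and a ring should release a great deal of energy, and that the transition state should therefore lie early.

Now the calculation. The structure to look at is the endo transition state, with the ketone's carbonyl group s-cis to the reacting C8-N7 double bond. Along the path the bonds change in one stage.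

How far apart are the reacting carbons at the saddle point? The optimised structure has C8-C6 at 2.55 Å at the transition state. The forecast of 2.75 Å for C8-C6 proved 0.20 Å too long. For the other new bond the same structure has C3-C5 at 2.21 Å. The forecast of 2.20 Å for C3-C5 proved 0.01 Å too short, which counts as a hit. C3-C5 at the transition state, 2.21 Å, is shorter than C8-C6, 2.55 Å. For scale, the finished ring has C8-C6 at 1.59 Å at the product end of the path and C3-C5 at 1.54 Å.

Next the bond orders, where by bond order is meant the Wiberg bond order in the IAO basis, by charge the IAO charge, at B3LYP-D3(BJ)/def2-SVP. The new contacts carry a C8-C6 bond order of 0.22 at the transition state and a C3-C5 bond order of 0.37. Inside the partners the saddle point has a C6-C5 bond order of 1.54 and a C3-N7 bond order of 1.35. How far have the new bonds come? C8-C6 has covered 24% of the way to its product bond order, and C3-C5 has covered 37% of the way to its product bond order. On average the two forming bonds stand at 31% of their change in bond order. The blind forecast that the transition state would be early holds: the saddle point is early.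

What do the frontier orbitals look like before the partners meet? The calculation places the HOMO of partner A at -5.2 eV at B3LYP-D3(BJ)/def2-SVP and the LUMO of partner A at -1.5 eV at B3LYP-D3(BJ)/def2-SVP. The alkene side has the HOMO of partner B at -6.9 eV at B3LYP-D3(BJ)/def2-SVP and the LUMO of partner B at 0.3 eV at B3LYP-D3(BJ)/def2-SVP. The gap from the HOMO of partner A to the LUMO of partner B at B3LYP-D3(BJ)/def2-SVP, 5.6 eV, and the gap from the HOMO of partner B to the LUMO of partner A at B3LYP-D3(BJ)/def2-SVP, 5.4 eV, are about the same.

How much charge moves between the partners on the way up? Partner A has given up 0.06 e of charge at the transition state, and partner B has taken up 0.06 e of charge at the transition state.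

Now the energies. The level is ωB97M-V/def2-TZVP//B3LYP-D3(BJ)/def2-SVP in the gas phase, the energies are given in electronic energy and a barrier is counted from the complex of the two partners, unless something else is named. What does it cost to bend the partners into their saddle-point shapes? Here the electronic distortion energy of partner B at B3LYP-D3(BJ)/def2-SVP in the gas phase, 10.9 kcal/mol, is larger than that of partner A, 9.4 kcal/mol. Against that cost stands an electronic interaction energy of -20.0 kcal/mol between the two distorted partners at the transition state at B3LYP-D3(BJ)/def2-SVP in the gas phase. Over the whole step the calculation has a -44.2 kcal/mol reaction energy at ωB97M-V/def2-TZVP//B3LYP-D3(BJ)/def2-SVP in the gas phase, in electronic energy, between the minima at the two ends of the path.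

How high is the climb, then? On the geometries optimised at B3LYP-D3(BJ)/def2-SVP, the saddle point's and those of the minima on both sides, the barrier in electronic energy above the complex of the two partners in the gas phase comes to 9.1 kcal/mol at B3LYP-D3(BJ)/def2-SVP, 8.8 kcal/mol at B3LYP-D3(BJ)/6-31G(d), 12.0 kcal/mol at ωB97X-D/6-311+G(d,p), 10.7 kcal/mol at ωB97X-D/def2-SVP and 11.9 kcal/mol at ωB97M-V/def2-TZVP. The blind forecast of 12.5 kcal/mol for the barrier in electronic energy above the complex of the two partners at ωB97M-V/def2-TZVP//B3LYP-D3(BJ)/def2-SVP in the gas phase proved 0.6 kcal/mol too high, which counts as a hit.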